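The forecaster could see the structures of this reaction, the bonds that change, the level and the medium; it could see no number of the calculation. The drawn reaction is `COC(=O)[c:7]1[n:5][n:2][cH:8][n:11][n:10]1.c1ccc([C:4]#[CH:6])nc1>>COC(=O)[C@:7]12[N:5]=[N:2][C@H:8]([N:11]=[N:10]1)[C:4](c1ccccn1)=[CH:6]2`. The step drawn here, read from left to right, is a Diels-Alder reaction of an azine with an alkyne. Partner A is `COC(=O)[c:7]1[n:5][n:2][cH:8][n:11][n:10]1`, which bears N2, N5, C7, C8, N10 and N11, and partner B is `[CH:6]#[C:4]c1ccccn1`, which bears C4 and C6.

What do the structures themselves show? Partner A is a six-membered ring of four nitrogens and two carbons. Those two carbons, C7 and C8, stand opposite each other. C7 carries the ester group, and C8 carries a hydrogen. Partner B has a carbon-carbon triple bond between C4 and C6: C4 carries the pyridine ring, and C6 carries a hydrogen. Two bonds form, C7-C6 and C8-C4. In the product C7 and C8 are joined by three bridges: the nitrogen pair N5 and N2, the nitrogen pair N10 and N11, and the two former alkyne carbons, which now share a double bond.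

What could one expect from that alone? The forecaster pictured the ring of partner A as the part that would accept electrons from the alkyne. It reasoned, mistakenly, that the ester group would make C7 the more electrophilic of the two ring carbons; such an acceptor does that for the far carbon, here C8. On that mistaken premise it expected C8, with only its hydrogen, to be less activated. On the alkyne side, it took C6 to be the more exposed and more nucleophilic end, with C4 losing electron density to the pyridine ring, but that polarity is mistaken: an electron-accepting ring makes the far carbon, C6, the electrophilic end. The forecaster concluded that the pairing of C7 with C6 would run well ahead of the pairing of C8 with C4. It expected C7-C6 to be the shorter forming bond at the transition state, and it expected C8-C4 to stay clearly longer.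

How high should the barrier be, and where on the path should the transition state stand? The forecaster judged the alkyne a mediocre partner for the ring. It thought the pyridine ring only mildly activating, and it thought the ester group a help. It inferred its barrier from that balance. The forecaster argued that the step would be strongly exothermic, and it concluded that the transition state should come early, with long forming bonds.

Now the saddle point itself. It carries a single imaginary frequency of 422i cm-1, and of the stretching of the two forming bonds in the imaginary mode, C7-C6 makes up 50%. For the bond at the ester-bearing carbon, the optimised structure has a C7-C6 distance of 2.18 Å at the transition state. The forecast of 2.20 Å for C7-C6 came out 0.02 Å too long, which counts as a hit. At the ring carbon with the hydrogen, the computed geometry shows a C8-C4 distance of 2.20 Å. The forecast of 2.45 Å for C8-C4 came out 0.25 Å too long. In the product the same bonds show a C7-C6 distance of 1.48 Å at the product end of the path and a C8-C4 distance of 1.49 Å.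

How far have the bonds come at the saddle point? By bond order is meant the Wiberg bond order in the IAO basis, by charge the IAO charge, at B3LYP-D3(BJ)/def2-SVP. The two forming bonds carry a bond order of 0.31 for C7-C6 at the transition state and a bond order of 0.30 for C8-C4. Elsewhere among the reacting atoms, the calculation has a bond order of 2.43 for C6-C4 and a bond order of 1.59 for N5-N2. On average the two forming bonds stand at 29% of their change in bond order. Along the path the bonds change in one stage, and along the path C7-C6 and C8-C4 change together. The place of the saddle point on that path: the blind forecast that the transition state would be early holds: the transition state is early.

What does it cost to reach that structure? The level is ωB97M-V/def2-TZVP//B3LYP-D3(BJ)/def2-SVP in the gas phase, the energies are given in electronic energy and a barrier is counted from the separated molecules, unless something else is named. On the side of the partners, the electronic distortion energy of partner A at B3LYP-D3(BJ)/def2-SVP in the gas phase, 19.6 kcal/mol, is larger than that of partner B, 10.9 kcal/mol. Against that stands an electronic interaction energy of -22.4 kcal/mol between the two distorted partners at the transition state at B3LYP-D3(BJ)/def2-SVP in the gas phase. The 19.6 kcal/mol of electronic energy to distort partner A, the 10.9 kcal/mol of electronic energy to distort partner B and the electronic interaction energy of -22.4 kcal/mol between them add up to the barrier of 8.1 kcal/mol in electronic energy above the separated molecules at B3LYP-D3(BJ)/def2-SVP in the gas phase. The energy profile of the step shows a barrier that comes to 13.2 kcal/mol above the separated molecules, in electronic energy at ωB97M-V/def2-TZVP//B3LYP-D3(BJ)/def2-SVP in the gas phase. The blind forecast of 23.0 kcal/mol for the barrier in electronic energy above the separated molecules at ωB97M-V/def2-TZVP//B3LYP-D3(BJ)/def2-SVP in the gas phase came out 9.8 kcal/mol too high.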